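Let us start with what the forecaster sees: the structures, the bonds that change, the level, the medium and the question asked. It sees no number of the calculation. We write the step across the board: `FC(F)(F)C(F)(F)[c:9]1cc[c:6]([O:3][CH2:5][CH:1]=[CH2:2])[cH:8][cH:10]1>>FC(F)(F)C(F)(F)[C:9]1=[CH:10][C@@H:8]([CH2:2][CH:1]=[CH2:5])[C:6](=[O:3])C=C1`.

As drawn, from left to right, this step is a Claisen-type [3,3]-sigmatropic rearrangement of an allyl vinyl or allyl aryl ether, sulfide or amine.

Let us read the drawing together. O3 joins the ring carbon C6 to the allyl chain, with C5 on the oxygen, then C1, then C2 at the open end. C8 is a ring carbon next to C6. A pentafluoroethyl group stands on C9, across the six-membered ring from C6. Going to the right-hand side, C8-C2 forms and O3-C5 breaks. C6-O3 rises to a double bond, as does C5-C1, and C1-C2 drops to a single bond.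

Now the forecaster's reasoning. The forecaster reasoned that the main cost would fall on the ring as it gave up its benzene character. It argued that the perfluoroalkyl group should push the barrier up. The forecaster judged that a boat would cost more than a chair. From these it guessed a barrier for the step. For the geometry, the forecaster pictured O3-C5 stretched and C8-C2 still long. It reasoned that C8 would be reluctant to pyramidalize. The forecaster concluded that the transition state would be early, since the ring would still be largely intact and the new bond would be far from made.

Now we turn to the calculation and the height of the climb. Energies are given in free energy (low modes after Grimme, 1 atm) at ωB97M-V/def2-TZVP//B3LYP-D3(BJ)/def2-SVP in the gas phase, unless something else is named, and a barrier is counted from the reactant at its lowest located minimum. Keeping the structures of the saddle point and of the minima on both sides as B3LYP-D3(BJ)/def2-SVP gave them, the barrier in free energy (low modes after Grimme, 1 atm) above the reactant at its lowest located minimum in the gas phase is 36.7 kcal/mol at B3LYP-D3(BJ)/def2-SVP, 44.0 kcal/mol at M06-2X/6-311+G(d,p), 45.9 kcal/mol at M06-2X/6-31G(d), 43.6 kcal/mol at ωB97X-D/def2-TZVP and 44.0 kcal/mol at ωB97M-V/def2-TZVP. The blind forecast of 35.0 kcal/mol for the barrier in free energy (low modes after Grimme, 1 atm) above the reactant at its lowest located minimum at ωB97M-V/def2-TZVP//B3LYP-D3(BJ)/def2-SVP in the gas phase was 9.0 kcal/mol too low. Between the two ends of the step stands a reaction energy of 10.0 kcal/mol in free energy (low modes after Grimme, 1 atm) between the separate, relaxed molecules of the two sides at ωB97M-V/def2-TZVP//B3LYP-D3(BJ)/def2-SVP in the gas phase.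

What does the route look like? The path has a single stage. Its saddle point has a single imaginary frequency of 330i cm-1. Six of the labelled atoms form the ring there, in the boat shape.

Take the forming bond: the path ends with C8-C2 at 1.57 Å at the product end of the path, and the saddle point has C8-C2 at 2.27 Å at the transition state. The forecast of 2.25 Å for C8-C2 was 0.02 Å too short, which counts as a hit. For the breaking bond, the path opens with O3-C5 at 1.42 Å at the reactant end of the path, and the saddle point has O3-C5 at 2.23 Å at the transition state. The forecast of 1.92 Å for O3-C5 was 0.31 Å too short. In the motion across the saddle point, C8-C2 makes up 57% of the stretching of the two forming and breaking bonds in the imaginary mode, and O3-C5 makes up 43% of the stretching of the two forming and breaking bonds in the imaginary mode.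

Lengths give us the geometry, so we move on to the electrons. For these, the bond orders are of Wiberg's kind, in the IAO basis and the charges are IAO charges, at B3LYP-D3(BJ)/def2-SVP. The two bonds in question appear as C8-C2 with a bond order of 0.34 at the transition state and O3-C5 with a bond order of 0.23. Around the allyl chain and the oxygen we find C6-O3 with a bond order of 1.49, C5-C1 with a bond order of 1.55 and C1-C2 with a bond order of 1.42. Inside the ring we find C8-C6 with a bond order of 1.16, C8-C10 with a bond order of 1.29 and C10-C9 with a bond order of 1.52. On the oxygen, the path carries a charge of -0.32 e on O3 at the reactant end of the path and then a charge of -0.45 e on O3 at the transition state. On the allyl side, it carries a charge of -0.04 e on C5 at the reactant end of the path and then a charge of -0.15 e on C5 at the transition state.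

How far along does the saddle point stand? C8-C2 has covered 36% of the way to its product bond order, and O3-C5 has covered 76% of the way to its product bond order. On average the two forming and breaking bonds stand at 56% of their change in bond order. The blind forecast that the transition state would be early does not hold: the transition state is central.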